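Could you take me through this step, beginning with what the structures themselves show?

Gladly, and we begin with the groups around the reacting atoms in the drawing: `C[C:6](=[CH2:8])[CH-:2][N+:3](c1ccco1)=[CH2:5]>>C[C:6]1=[CH:2][N:3](c2ccco2)[CH2:5][CH2:8]1`. The step drawn here, read from left to right, is a 1,5-electrocyclisation of a C-vinyl azomethine ylide. In the reactant, C5 is a methylene carbon joined by a double bond to N3. N3 bears the formal positive charge and also carries a furan ring, attached through the ring carbon next to the furan oxygen. The neighbour on the other side of N3 is C2, a carbon with one hydrogen and the formal negative charge. C2 is bonded to C6, which bears a methyl group, and C6 is joined by a double bond to C8, a second methylene carbon. The reactant is an open chain with these two methylene carbons, C5 and C8, at its ends. The product is a neutral five-membered ring containing one nitrogen. Its new bond is C5-C8, between the two former ends of the chain. No pair of atoms loses its bond altogether. N3-C5 drops to a single bond, C6-C8 drops to a single bond, and C2-C6 rises to a double bond, the one double bond of the new ring. In the product, N3 has three single bonds.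

All energies are electronic energies in the gas phase; a reaction energy is the difference between the reactant and the product, each at its lowest located minimum; the geometries come from B3LYP-D3(BJ)/def2-SVP and stay the same at both levels. From B3LYP-D3(BJ)/def2-SVP to ωB97M-V/def2-TZVP this step's reaction energy goes from -47.8 kcal/mol to -52.9 kcal/mol; that is a shift of -5.1 kcal/mol. In this class, with 124 steps counted, the median shift is -6.4 kcal/mol and eight of ten fall between -8.1 kcal/mol and -3.9 kcal/mol; this step is among those counted and lies inside that span. As to a further step of the class, the class's rule gives its reaction energy at ωB97M-V/def2-TZVP as the one at B3LYP-D3(BJ)/def2-SVP less 6.4 kcal/mol, with a margin of 2.5 kcal/mol (how far the span above reaches from its median); such a margin covers the move from one level to the other and says nothing of the error left at the second. This step by the rule: -47.8 kcal/mol less 6.4 kcal/mol comes to -54.2 kcal/mol, where ωB97M-V/def2-TZVP gives -52.9 kcal/mol; the difference, 1.3 kcal/mol, is inside the margin.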